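Take the step as drawn: `FC(F)(F)[C:7]#[N+:6][O-:2].CC[C:5](C)=[S:8]>>CC[C@:5]1(C)[O:2][N:6]=[C:7](C(F)(F)F)[S:8]1`. On the left, C7 carries the trifluoromethyl group and is triply bonded to N6, and N6 carries O2. In the other partner, C5 carries a methyl group and an ethyl group and is double-bonded to S8. Reading across to the right side, you see C7-S8 and O2-C5 form, S8-C5 drops to a single bond, C7-N6 drops to a double bond, and a ring of five atoms closes. The step drawn here, read from left to right, is a 1,3-dipolar cycloaddition of a nitrile oxide to a thiocarbonyl group.

How high is the barrier of this step? And when someone quotes that barrier, what kind of energy do they mean, and counted from where? Let's fix a convention: unless something else is named, an energy here is an electronic energy at ωB97M-V/def2-TZVP on geometries from B3LYP-D3(BJ)/def2-SVP in the gas phase, and a barrier is counted from the separated molecules. On that convention the calculation finds a 4.6 kcal/mol barrier in electronic energy above the separated molecules at ωB97M-V/def2-TZVP//B3LYP-D3(BJ)/def2-SVP in the gas phase.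

Now walk through the kinds of energy. Include zero-point energy and you reach a 4.9 kcal/mol barrier in electronic energy with zero-point energy above the separated molecules at ωB97M-V/def2-TZVP//B3LYP-D3(BJ)/def2-SVP in the gas phase. Enthalpy comes next, with a 4.8 kcal/mol barrier in enthalpy above the separated molecules at ωB97M-V/def2-TZVP//B3LYP-D3(BJ)/def2-SVP in the gas phase. What about free energy? Here the step stands at a 17.0 kcal/mol barrier in free energy (harmonic, 1 atm) above the separated molecules at ωB97M-V/def2-TZVP//B3LYP-D3(BJ)/def2-SVP in the gas phase. Take up the low modes, and you have a 17.6 kcal/mol barrier in free energy (low modes after Grimme, 1 atm) above the separated molecules at ωB97M-V/def2-TZVP//B3LYP-D3(BJ)/def2-SVP in the gas phase.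

One choice remains, the standard state. For a dissolved species, the standard state is the reference concentration at which its free energy is counted. Make that switch and the step shows a 15.1 kcal/mol barrier in free energy (harmonic, 1 M) above the separated molecules at ωB97M-V/def2-TZVP//B3LYP-D3(BJ)/def2-SVP in the gas phase. The other treatment of the low modes then gives a 15.7 kcal/mol barrier in free energy (low modes after Grimme, 1 M) above the separated molecules at ωB97M-V/def2-TZVP//B3LYP-D3(BJ)/def2-SVP in the gas phase.

Now ask where the count starts. Up to here you began at the separated molecules, yet the two partners also form a complex. From that minimum the calculation has a 9.2 kcal/mol barrier in electronic energy above the complex of the two partners at ωB97M-V/def2-TZVP//B3LYP-D3(BJ)/def2-SVP in the gas phase. In free energy the same start gives an 11.1 kcal/mol barrier in free energy (harmonic, 1 M) above the complex of the two partners at ωB97M-V/def2-TZVP//B3LYP-D3(BJ)/def2-SVP in the gas phase. How far apart do the two zeros lie? Counted from the complex of the two partners the barrier in electronic energy at B3LYP-D3(BJ)/def2-SVP in the gas phase is 6.8 kcal/mol higher than counted from the separated molecules. Keep basis-set superposition in mind: with a double-zeta basis, partners that sit close use each other's basis functions, so the complex and the saddle point both come out a few kcal/mol too low relative to the separated molecules.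

Where does the step lead? The path shows a -38.4 kcal/mol reaction energy in electronic energy between the minima at the two ends of the path at B3LYP-D3(BJ)/def2-SVP in the gas phase. The step has a -48.7 kcal/mol reaction energy in electronic energy between the minima at the two ends of the path at ωB97M-V/def2-TZVP//B3LYP-D3(BJ)/def2-SVP in the gas phase.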